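`[N-:5]=[N+:3]=[O:6].C/[CH:7]=[CH:2]\[N+](=O)[O-]`

Let us start with what sits on the reacting atoms. On the alkene, C2 carries the nitro group and C7 carries the methyl group, and each of these carbons also has one hydrogen. The other partner has no substituent at all: N5, N3 and O6 form a chain, with N3 in the middle bearing the positive formal charge and N5 the negative one. Here is the step as drawn: `[N-:5]=[N+:3]=[O:6].C/[CH:7]=[CH:2]\[N+](=O)[O-]>>C[C@@H:7]1[N:5]=[N:3][O:6][C@@H:2]1[N+](=O)[O-]`.

As drawn, from left to right, this step is a 1,3-dipolar cycloaddition of nitrous oxide to an alkene.

On the board, O6-C2 forms and N5-C7 forms, and the product has a five-membered ring of N5, N3, O6, C2 and C7.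

From these structures one would expect the nitrogen-oxygen partner to be a reluctant one. The forecaster reasoned that its pi system would be strongly bound and that its frontier orbitals would be poorly matched with most alkenes. The nitro group on C2 was thought to pull electron density out of the double bond. The forecaster reasoned that this would help only if the partner behaved as a nucleophile. It reasoned that the low occupied orbital would keep the pairing poor. The methyl group on C7 should give only a mild push. The forecaster concluded that the step would not come easily.

For the far end of the step, the forecaster reasoned that turning two pi bonds into two sigma bonds should release energy. It reasoned that the weak nitrogen-oxygen bond, the cost of the ring and the lost conjugation of the nitro group would eat into that gain. It expected a product below the separated molecules, with much of that gain gone.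

Now we need a convention: the setting, unless another is named: electronic energy, ωB97M-V/def2-TZVP//B3LYP-D3(BJ)/def2-SVP, the gas phase, with a barrier measured from the separated molecules. We begin with the bare electronic energy, where the calculation gives a 32.1 kcal/mol barrier at ωB97M-V/def2-TZVP//B3LYP-D3(BJ)/def2-SVP in the gas phase, in electronic energy, above the separated molecules. The blind forecast of 33.0 kcal/mol for the barrier in electronic energy above the separated molecules at ωB97M-V/def2-TZVP//B3LYP-D3(BJ)/def2-SVP in the gas phase turned out 0.9 kcal/mol too high, which counts as a hit.

With zero-point energy we reach a 33.2 kcal/mol barrier at ωB97M-V/def2-TZVP//B3LYP-D3(BJ)/def2-SVP in the gas phase, in electronic energy with zero-point energy, above the separated molecules. Enthalpy comes next, at a 32.3 kcal/mol barrier at ωB97M-V/def2-TZVP//B3LYP-D3(BJ)/def2-SVP in the gas phase, in enthalpy, above the separated molecules. At B3LYP-D3(BJ)/def2-SVP in the gas phase, enthalpy in place of electronic energy moves the barrier, counted from the separated molecules, by 0.2 kcal/mol: the two values count as about the same.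

Free energy is our next stop, and the harmonic version gives a 44.5 kcal/mol barrier at ωB97M-V/def2-TZVP//B3LYP-D3(BJ)/def2-SVP in the gas phase, in free energy (harmonic, 1 atm), above the separated molecules. At B3LYP-D3(BJ)/def2-SVP in the gas phase, free energy (harmonic, 1 atm) in place of electronic energy raises the barrier, counted from the separated molecules, by 12.4 kcal/mol.

The treatment of low modes after Grimme gives each vibration an entropy between that of a harmonic oscillator and that of a free rotor, closer to the rotor the softer the vibration, and it leaves zero-point energy and enthalpy harmonic. With these low modes the calculation arrives at a 44.4 kcal/mol barrier at ωB97M-V/def2-TZVP//B3LYP-D3(BJ)/def2-SVP in the gas phase, in free energy (low modes after Grimme, 1 atm), above the separated molecules.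

Then we change the standard state. The harmonic treatment now gives a 42.6 kcal/mol barrier at ωB97M-V/def2-TZVP//B3LYP-D3(BJ)/def2-SVP in the gas phase, in free energy (harmonic, 1 M), above the separated molecules, and the Grimme treatment gives a 42.5 kcal/mol barrier at ωB97M-V/def2-TZVP//B3LYP-D3(BJ)/def2-SVP in the gas phase, in free energy (low modes after Grimme, 1 M), above the separated molecules.

Now, where do we count from? The complex of the two partners is the other starting point, and from it we read a 34.9 kcal/mol barrier at ωB97M-V/def2-TZVP//B3LYP-D3(BJ)/def2-SVP in the gas phase, in electronic energy, above the complex of the two partners. In free energy the same start gives a 37.1 kcal/mol barrier at ωB97M-V/def2-TZVP//B3LYP-D3(BJ)/def2-SVP in the gas phase, in free energy (low modes after Grimme, 1 M), above the complex of the two partners.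

How far apart do the two zeros lie? Counted from the complex of the two partners the barrier in electronic energy at B3LYP-D3(BJ)/def2-SVP in the gas phase is 4.2 kcal/mol higher than counted from the separated molecules. One caution: in a basis of this size each partner borrows the other's basis functions once the two are close, which lowers the complex and the transition state by a few kcal/mol against the separated molecules (basis-set superposition).

Where does the step lead? The path ends with a reaction energy of -10.8 kcal/mol at ωB97M-V/def2-TZVP//B3LYP-D3(BJ)/def2-SVP in the gas phase, in electronic energy, between the minima at the two ends of the path. Our geometry method gives a reaction energy of -3.6 kcal/mol at B3LYP-D3(BJ)/def2-SVP in the gas phase, in electronic energy, between the minima at the two ends of the path. The separated partners give a reaction energy of -13.7 kcal/mol at ωB97M-V/def2-TZVP//B3LYP-D3(BJ)/def2-SVP in the gas phase, in electronic energy, between the separate, relaxed molecules of the two sides. The blind forecast of -10.0 kcal/mol for the reaction energy in electronic energy between the separate, relaxed molecules of the two sides at ωB97M-V/def2-TZVP//B3LYP-D3(BJ)/def2-SVP in the gas phase turned out 3.7 kcal/mol too high.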